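Bonds to make and break, read straight off `Fc1ccc([C@H:1]2[CH:7]=[CH:5][CH:6]=[CH:2]2)cc1>>Fc1ccc([C:1]2=[CH:7][CH:5]=[CH:6][CH2:2]2)cc1`: H1-C2 forms and H1-C1 breaks. Those are the two bonds that appear or vanish; everything else is a change of order inside the ring.

Start with the reactant, `Fc1ccc([CH:1]2[CH:7]=[CH:5][CH:6]=[CH:2]2)cc1`. The ring has five carbons. C1 is its saturated member: it carries H1 and the para-fluorophenyl group, and its ring neighbours are C7 and C2. C7 is double-bonded to C5, and C6 is double-bonded to C2. A single bond joins C5 and C6, which gives a diene whose two ends, C7 and C2, are both attached to C1.

Where can H1 go? C2 is bonded directly to C1, so H1 has to cross one ring bond, and that ring bond stays single on both sides of the arrow. C7 is the other neighbour of C1, and a hop to C7 gives a product of the same connectivity.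

Now follow the bookkeeping. With the former H1 on C2, that carbon holds two hydrogens and becomes the methylene of the product. C1 has given up its hydrogen and takes on a double bond in its place. C1-C7 rises to a double bond, C7-C5 drops to a single bond, C5-C6 rises to a double bond, and C6-C2 drops to a single bond. Walk round the ring from C1 through C7, C5 and C6 to C2, and the four bonds alternate: up, down, up, down.

The product, `Fc1ccc([C:1]2=[CH:7][CH:5]=[CH:6][CH2:2]2)cc1`, again has a five-membered ring with two double bonds and one saturated carbon. Its diene now ends at C1 and C6, both attached to C2. The para-fluorophenyl group stays on C1, which is now a diene end.

What is left to ask: how high is the saddle point for carrying H1 from C1 to C2?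

Energies are electronic, at B3LYP-D3(BJ)/def2-SVP; the barrier is counted from the minimum at the reactant end of the path; each number in a solvent rests on single points at the gas-phase geometries and is set against the gas phase; 0.5 kcal/mol or less counts as about the same.

For H1 to cross from C1 to C2, the calculation gives a barrier of 23.3 kcal/mol in the gas phase.

H1 is the one atom that changes partner here; every other atom keeps its neighbours.

With the conductor-like model, acetonitrile lowers the barrier by 1.1 kcal/mol; toluene lowers it by 0.6 kcal/mol.

With SMD, acetonitrile lowers the barrier by 1.8 kcal/mol; toluene lowers it by 0.8 kcal/mol.

Between the conductor-like model and SMD the barrier differs most for acetonitrile: by 0.7 kcal/mol, SMD's being the lower.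

The fluorine stands para to the benzene carbon that is bonded to C1.

Charges are IAO charges.

The named atoms are the ring carbons C1, C2, C5, C6 and C7 and the hydrogen H1, and at them H1-C2 forms, H1-C1 breaks, C1-C7 and C5-C6 rise to double bonds, and C7-C5 and C6-C2 drop to single bonds.

At the transition state the named atoms bear 0.20 e more charge, signs aside, than at the reactant end of the path.

In every 100 steps computed alike whose named atoms bear over 0.10 e more charge, signs aside, at the transition state, acetonitrile in the conductor-like model lowers the barrier in 64, raises it in 16 and leaves it about the same in 20: this step belongs to the 64 with the lower barrier; in SMD acetonitrile lowers this step's barrier.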